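I start with what is drawn. My reaction is `CO[C:6]1=[CH:4][C:9](=O)[C@H:2]1c1ccco1>>CO/[C:6]([CH:4]=[C:9]=O)=[CH:2]\c1ccco1`. The left-hand molecule has a four-membered ring. A methoxy group sits on C6. A furan ring and a hydrogen sit on C2, next to the carbonyl carbon C9. C4 carries one hydrogen and lies between C6 and C9. That is everything on the reacting atoms.

On the right the ring is gone. I walk through the bonds one at a time. C9-C2 breaks. C6-C2 rises to a double bond. C4-C6 drops to a single bond. C9-C4 rises to a double bond. C9 now sits at the centre of a ketene arm. I commit to that reading.

The step drawn here, read from left to right, is an electrocyclic ring opening of a cyclobutenone to a vinylketene.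

How high should the climb be? The forecaster reasoned that the methoxy donor on C6 would pull the barrier down a little. The forecaster mistakenly pictured the furan ring on C2 turning inward, though the drawn product comes from an outward turn. It reasoned that the supposed inward turn would cost more than the donor saves.

Where should the path end? The forecaster argued that opening the ring would give energy back and that losing the ketone would take energy away. It expected the furan ring, which it mistakenly placed cis to the ketene arm rather than trans as drawn, to cost something further. The forecaster concluded that the opening would end uphill.

Now I need an energy. What follows is electronic energy at ωB97M-V/def2-TZVP on geometries from B3LYP-D3(BJ)/def2-SVP in the gas phase wherever nothing else is named, with each barrier counted from the minimum at the reactant end of the path. The opening of the ring meets a barrier in electronic energy above the minimum at the reactant end of the path at ωB97M-V/def2-TZVP//B3LYP-D3(BJ)/def2-SVP in the gas phase that comes to 22.7 kcal/mol. For the height of this saddle point, the blind forecast of 30.0 kcal/mol for the barrier in electronic energy above the minimum at the reactant end of the path at ωB97M-V/def2-TZVP//B3LYP-D3(BJ)/def2-SVP in the gas phase came out 7.3 kcal/mol too high.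

Next I keep the geometries and change the method. On the geometries optimised at B3LYP-D3(BJ)/def2-SVP, the saddle point's and those of the minima on both sides, the barrier in electronic energy above the minimum at the reactant end of the path in the gas phase comes to 17.5 kcal/mol at B3LYP-D3(BJ)/def2-SVP, 21.7 kcal/mol at M06-2X/6-311+G(d,p), 22.3 kcal/mol at M06-2X/6-31G(d), 20.7 kcal/mol at PBE0-D3(BJ)/def2-SVP and 22.7 kcal/mol at ωB97M-V/def2-TZVP.

I take the level that made the geometries as my reference and go through the others in turn. In electronic energy in the gas phase, the change from B3LYP-D3(BJ)/def2-SVP to M06-2X/6-311+G(d,p)//B3LYP-D3(BJ)/def2-SVP raises the barrier, counted from the minimum at the reactant end of the path, by 4.3 kcal/mol. The next one stays with the same functional. In electronic energy in the gas phase, the change from B3LYP-D3(BJ)/def2-SVP to M06-2X/6-31G(d)//B3LYP-D3(BJ)/def2-SVP raises the barrier, counted from the minimum at the reactant end of the path, by 4.9 kcal/mol. One method remains. In electronic energy in the gas phase, the change from B3LYP-D3(BJ)/def2-SVP to PBE0-D3(BJ)/def2-SVP//B3LYP-D3(BJ)/def2-SVP raises the barrier, counted from the minimum at the reactant end of the path, by 3.2 kcal/mol.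

Last, I surround the molecule with a continuum. Two models of one solvent come first. Going from the gas phase to a conductor-like polarizable continuum model of acetonitrile at B3LYP-D3(BJ)/def2-SVP, in electronic energy, raises the barrier, counted from the minimum at the reactant end of the path, by 1.7 kcal/mol. Going from the gas phase to the SMD (solvation model based on density) continuum model of acetonitrile at B3LYP-D3(BJ)/def2-SVP, in electronic energy, raises the barrier, counted from the minimum at the reactant end of the path, by 2.1 kcal/mol. Then I take two models of a second solvent. Going from the gas phase to a conductor-like polarizable continuum model of toluene at B3LYP-D3(BJ)/def2-SVP, in electronic energy, moves the barrier, counted from the minimum at the reactant end of the path, by 1.0 kcal/mol, which counts as about the same. Going from the gas phase to the SMD (solvation model based on density) continuum model of toluene at B3LYP-D3(BJ)/def2-SVP, in electronic energy, raises the barrier, counted from the minimum at the reactant end of the path, by 1.5 kcal/mol.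

That leaves the far end of the path. The step shows a -0.4 kcal/mol reaction energy in electronic energy between the minima at the two ends of the path at B3LYP-D3(BJ)/def2-SVP in the gas phase. It also shows a 3.5 kcal/mol reaction energy in electronic energy between the minima at the two ends of the path at ωB97M-V/def2-TZVP//B3LYP-D3(BJ)/def2-SVP in the gas phase. The blind forecast of 5.0 kcal/mol for the reaction energy in electronic energy between the minima at the two ends of the path at ωB97M-V/def2-TZVP//B3LYP-D3(BJ)/def2-SVP in the gas phase came out 1.5 kcal/mol too high, which counts as a hit.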